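`COC(=O)[C:4]1=[CH:1][C@H:3]2CC[C@@H:7]1[O:5][C:2]2=O`

Look at the drawing with me and start with the groups. C4 carries the ester group and is double-bonded to C1, a ring carbon with one hydrogen. C3 is bonded to C1 and to the carbonyl carbon C2. C7 is bonded to C4 and to the ring oxygen O5. O5 and C2 are joined to each other, so a lactone bridge spans C3 and C7 across a six-membered carbocycle, whose remaining two ring atoms are methylene groups. Here is the step as drawn: `COC(=O)[C:4]1=[CH:1][C@H:3]2CC[C@@H:7]1[O:5][C:2]2=O>>COC(=O)[C:4]1=[CH:7]CC[CH:3]=[CH:1]1.O=[C:2]=[O:5]`. As drawn, from left to right, this step is a retro-Diels-Alder loss of carbon dioxide from the bicyclic adduct of a 2-pyrone and an alkene.

Which bonds must change? C3-C2 breaks and C7-O5 breaks, so C2 and O5 leave as carbon dioxide. On the ring, C3-C1 rises to a double bond, C4-C7 rises to a double bond and C1-C4 drops to a single bond; in the leaving carbon dioxide, C2-O5 rises to a double bond.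

What would you expect from the structures alone? The forecaster reasoned that this loss of carbon dioxide should run through a single transition state in one continuous stage. It thought that C7-O5 should be the weaker of the two breaking bonds and the more polarizable. It expected C3-C2 to be stiffer and to lag. The forecaster expected the product side to lie well downhill, and it judged from this that the transition state should be central. It also guessed a value for the barrier.

Now for the calculation, where energies are given in electronic energy at B3LYP-D3(BJ)/def2-SVP in the gas phase and a barrier is counted from the minimum at the reactant end of the path, unless something else is named. Throughout, by bond order is meant the Wiberg bond order in the IAO basis, by charge the IAO charge. Does the path break into separate stages? The blind forecast that the path would run in one stage holds: the path has a single stage.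

Keep your eye on C7-O5 and C3-C2: 27% of the way along the stretch of the path in which the bonds change, the electronic energy at B3LYP-D3(BJ)/def2-SVP in the gas phase lies 23.4 kcal/mol above the minimum at the reactant end of the path; C3-C2 measures 1.60 Å (bond order 0.83), C7-O5 measures 1.91 Å (0.61).

Where does the transition state lie? The transition state lies at 52% of the stretch of the path in which the bonds change. How high is it? The climb comes out as a 38.6 kcal/mol barrier at ωB97M-V/def2-TZVP//B3LYP-D3(BJ)/def2-SVP in the gas phase, in electronic energy, above the minimum at the reactant end of the path. Next to that stands a 32.1 kcal/mol barrier at B3LYP-D3(BJ)/def2-SVP in the gas phase, in electronic energy, above the minimum at the reactant end of the path. The blind forecast of 33.0 kcal/mol for the barrier in electronic energy above the minimum at the reactant end of the path at B3LYP-D3(BJ)/def2-SVP in the gas phase was 0.9 kcal/mol too high, which counts as a hit.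

How far have the bonds changed at that point? The blind forecast that the transition state would be central holds: at the transition state the two breaking bonds stand, on average, at 55% of their change in bond order; under 40% counts as early and over 60% as late, so it is central; the per cent of the stretch measures something else, the place on the way.

Do the two bonds change together or one after the other? The blind forecast that C7-O5 would change before C3-C2 along the path holds: along the path C3-C2 lags behind C7-O5. In numbers, C7-O5 reaches half of its change at 39% of the stretch of the path in which the bonds change, and C3-C2 reaches half of its change at 57% of that stretch.

Now take C3-C2 and C7-O5 on the other side of the saddle point: 96% of the way along the stretch of the path in which the bonds change, the electronic energy at B3LYP-D3(BJ)/def2-SVP in the gas phase lies 12.1 kcal/mol above the minimum at the reactant end of the path; C3-C2 measures 2.38 Å (bond order 0.09), C7-O5 measures 2.45 Å (0.03). The point at 96% of that stretch is not the path's end: its energy stands 20.0 kcal/mol above the minimum at the product end of the path. The calculation gives a -7.9 kcal/mol reaction energy at B3LYP-D3(BJ)/def2-SVP in the gas phase, in electronic energy, between the minima at the two ends of the path.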